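The ethyl member: `CC(C)/[CH:5]=[S+:8]/[O-:4].CC[C:6](C)=[CH2:7]>>CC[C@@:6]1(C)[O:4][S:8][C@@H:5](C(C)C)[CH2:7]1`. The ethoxy member: `CC(C)/[CH:5]=[S+:8]/[O-:4].CCO[C:6](C)=[CH2:7]>>CCO[C@@:6]1(C)[O:4][S:8][C@@H:5](C(C)C)[CH2:7]1`.

The two reactions shown share their class: either one, taken from left to right as drawn, is a 1,3-dipolar cycloaddition of a sulfine (a thiocarbonyl oxide) to an alkene.

The single change between the two structures is the group on C6: an ethyl group in the ethyl member, an ethoxy group in the ethoxy member. On the left-hand side of each reaction stand two molecules. One is the same sulfine in both members: C5 carries an isopropyl group and a hydrogen and is double-bonded to S8, and S8 bears O4, with a formal positive charge on S8 and a formal negative charge on O4. The other is an alkene whose methylene end C7 is double-bonded to C6, and C6 bears a methyl group and the varied group. On the right-hand side of each reaction stands one molecule, a saturated five-membered ring of O4, S8, C5, C7 and C6 with no formal charges. In both members, two bonds form: C5-C7 and O4-C6. C5-S8 drops to a single bond, and C7-C6 drops to a single bond. The varied group sits directly on C6, an atom whose bonds change: on the left-hand side C6 is an alkene carbon, on the right-hand side the ring carbon bonded to O4.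

One definition serves both members: right-hand side less left-hand side, taken between the separate, relaxed molecules of the two sides; two reaction energies within 1.0 kcal/mol of each other are too close to call; otherwise the more negative one is named as the lower; the reaction energies compared come from the single level B3LYP-D3(BJ)/def2-SVP, for the gas phase; structures are not part of the comparison: reactants and products are those of B3LYP-D3(BJ)/def2-SVP, and so are the harmonic frequencies; zero-point correction means adding, for each molecule, the energy that its harmonic vibrations keep at absolute zero. In electronic energy the ethyl member shows a reaction energy of -46.6 kcal/mol, the ethoxy member one of -48.8 kcal/mol; the ethoxy member's reaction energy is the lower of the two, by 2.2 kcal/mol. In the zero-point-corrected energy the reaction energy of the ethyl member is -42.1 kcal/mol and that of the ethoxy member -44.5 kcal/mol, so that the ethoxy member lies 2.4 kcal/mol lower. The difference, the ethoxy member's reaction energy less the ethyl member's, is what a formal exchange would cost or give: the ethoxy member's reaction forwards together with the ethyl member's backwards. The ethyl member's reaction energy shifts by +4.5 kcal/mol between electronic energy and the zero-point-corrected energy; the ethoxy member's shifts by +4.3 kcal/mol; the difference was -2.2 kcal/mol and becomes -2.4 kcal/mol: a change of 0.2 kcal/mol. In this class, where 480 pairs of 376 reactions are counted, this change of the kind of energy shifts a reaction energy by 4.8 kcal/mol and the difference within a pair by 0.2 kcal/mol, median sizes; in eight pairs out of ten the difference changes by at most 0.4 kcal/mol; 374 pairs can be ranked in electronic energy, and in the zero-point-corrected energy the ranking is unchanged in 360, reversed in none and lost, as too close, in 14; that count includes this pair. In the case of one more pair from this class, carry the difference in electronic energy over unchanged; eight times out of ten the difference in the zero-point-corrected energy lies within 0.4 kcal/mol of that; the ranking is kept in 360 of 374 ranked pairs; for a single reaction energy the median shift is 4.8 kcal/mol, two times the difference's 0.2 kcal/mol or more; whether the harmonic treatment is right in itself, these counts do not say. The rule, applied to this pair, misses by 0.2 kcal/mol, within the 0.4 kcal/mol allowed; in electronic energy as in the zero-point-corrected energy, the lower reaction energy belongs to the ethoxy member.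

How often such an estimate holds was counted on some computed cases of the class; for further cases it may hold less often.

The def2-SVP basis is too small for the bonds of oxidised sulfur. The electronic reaction energies are better taken from ωB97M-V/def2-TZVP, which on the same geometries gives -38.2 kcal/mol for the ethyl member and -39.3 kcal/mol for the ethoxy member.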